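Bonds to make and break, by atom label, come from this drawn step: `C[c:1]1[cH:6][cH:4]c(=O)o[cH:9]1.COB(OC)[C:3]#[CH:2]>>COB(OC)[C:3]1=[CH:2][C@H:9]2OC(=O)[C@@H:4]1[CH:6]=[C:1]2C`. As drawn, from left to right, this step is a Diels-Alder reaction of a 2-pyrone with an alkyne.

C4-C3 and C9-C2 are the two new bonds of the product side, and each joins a carbon of the pyrone to a carbon of the alkyne. None of the bonds of the reactants is gone on the product side. Two molecules stand on the left. The pyrone is a six-membered ring of five carbons and one oxygen, and one of those carbons is a carbonyl carbon. In that ring, C4 carries one hydrogen and is bonded to the carbonyl carbon, while C9 carries one hydrogen and is bonded to the ring oxygen. C6 carries one hydrogen and C1 a methyl group. Written with localised bonds, the ring has double bonds at C4-C6 and C1-C9 and a single bond at C6-C1. In the alkyne, a triple bond joins C3 and C2; C3 carries a boron atom with two methoxy groups, and C2 carries one hydrogen. One molecule stands on the right, a bicycle with C4 and C9 as bridgeheads, drawn with a set configuration at each. Three two-atom bridges link them: C6 and C1, C3 and C2, and the carbonyl carbon with the ring oxygen. C4-C6 drops to a single bond, C1-C9 drops to a single bond, and C6-C1 rises to a double bond. C3-C2 is a double bond on this side, with the boron group on C3, next to C4.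

Each reaction energy is taken between the separate, relaxed molecules of the two sides; the comparison is of electronic energies in the gas phase; only the level of the energy changes: the geometries are those of B3LYP-D3(BJ)/def2-SVP. From M06-2X/def2-TZVP to ωB97M-V/def2-TZVP this step's reaction energy goes from -32.0 kcal/mol to -36.1 kcal/mol; that is a shift of -4.1 kcal/mol. Within the class, over 389 counted steps, shifts run from -5.9 kcal/mol to -4.3 kcal/mol in eight cases of ten, with a median of -4.9 kcal/mol; this step, one of those counted, lies over that span. As to a further step of the class, the reaction energy at ωB97M-V/def2-TZVP is estimated as the one at M06-2X/def2-TZVP less 4.9 kcal/mol; the margin is 1.0 kcal/mol (how far the span above reaches from its median); that margin is on the change of level alone. Applied to this step, the rule turns -32.0 kcal/mol into -36.9 kcal/mol (less 4.9 kcal/mol); at ωB97M-V/def2-TZVP the calculation gives -36.1 kcal/mol, a gap of 0.8 kcal/mol, inside the margin; a step beyond the span's end nearer the median can still lie inside the margin, which is the span's longer side.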